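Here is the question for today: at the transition state of this step, how much has changed in each of the two bonds at the reacting carbon? Take a good look at the reaction as drawn: `c12[c:5](ncc(c2ncnc1)C#Cc1ccccc1)[Cl:8].c1cc[n-:2]n1>>[Cl-:8].c1(c2c([c:5](-[n:2]3cccn3)nc1)cncn2)C#Cc1ccccc1`

In kind, the step is an attack by an anionic nucleophile on an aromatic carbon that bears a halogen.

Read the drawing with me. What has to form? C5-N2 forms, joining the ring carbon to a nitrogen of the pyrazolide. What has to break? Cl8-C5 breaks, and the chlorine appears as chloride among the products. So you are watching two bonds at one carbon, and that is all that changes.

What surrounds the reacting atoms? The substrate has two fused six-membered rings, one with a single nitrogen and the other with two. C5 lies in the ring with the single nitrogen. It carries the chlorine, and its two ring neighbours are that nitrogen and a ring-fusion carbon. The same ring also bears an alkyne with a phenyl group at its far carbon. The pyrazolide is a five-membered ring with two adjacent nitrogens. The drawing puts the negative charge on N2.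

Now compare the pictures. What do the bond lengths look like? The reactant has Cl8-C5 at 1.74 Å at the reactant end of the path. The saddle point shows 2.24 Å for C5-N2 and 1.75 Å for Cl8-C5 in the transition structure. The product has C5-N2 at 1.42 Å at the product end.

Lengths alone leave you asking how much bonding each atom pair has. For that, note that GFN2-xTB supplied both the charges and the Wiberg bond orders. The optimised structure shows a C5-N2 bond order of 0.24 at the saddle, beside a Cl8-C5 bond order of 0.94.

Which partner gives electrons? In the calculation, the pyrazolide has given up charge at the saddle point, and the substrate has taken up charge at the transition state.

How high is the barrier? For the energies, gas-phase electronic energy is meant, measured from the complex of the two partners, where nothing else is named. Both geometries and energies come from a neural network potential, OrbMol v2. The step comes out with a barrier of 2.5 kcal/mol. A single starting conformer stands behind the barrier.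

And where does the step end? The calculation puts it at a -33.1 kcal/mol reaction energy, between the path's two minima, the products staying together as one complex. The potential imitates ωB97M-V/def2-TZVPD. One shift fitted to DFT on similar steps lowered the energy of the saddle point by three tenths of a kcal/mol.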